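How far does the barrier of the step `COC/[CH:7]=[CH:1]/[CH:6]=[CH2:3].COC(=O)C[CH:2]=[O:5]>>COC[C@@H:7]1[CH:1]=[CH:6][CH2:3][C@H:2](CC(=O)OC)[O:5]1` differ from one level of theory to the next, on structures optimised at a single level?

The ring in which the bonds change has six atoms at the saddle point: C3, C6, C1, C7, O5 and C2, in that order around it, and the transition state is endo. C3 is the methylene end of the carbon chain, C7 at the other end carries the methoxymethyl group, and C2 and O5 are the carbon and oxygen of the aldehyde group. C3-C2 forms between the methylene end and the aldehyde carbon, and C7-O5 closes the ring at the other end. C2-O5 drops to a single bond, as do C1-C7 and C3-C6, while C6-C1 rises to a double bond. The step drawn here, read from left to right, is a hetero-Diels-Alder reaction of a diene with a heterodienophile.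

The saddle point and the minima on both sides were optimised at B3LYP-D3(BJ)/def2-SVP. The two other levels, ωB97X-D/def2-SVP and ωB97X-D/def2-TZVP, are single points on those same structures. What does going from the geometry's own level to each of these do to the barrier, and what barrier stands at each level? Energies are given in electronic energy at B3LYP-D3(BJ)/def2-SVP in the gas phase and a barrier is counted from the separated molecules, unless something else is named.

The basis set stays the same in the first change, and only the method differs. In electronic energy in the gas phase, the change from B3LYP-D3(BJ)/def2-SVP to ωB97X-D/def2-SVP//B3LYP-D3(BJ)/def2-SVP raises the barrier, counted from the separated molecules, by 3.5 kcal/mol. The second change takes that same method and swaps the basis set as well. In electronic energy in the gas phase, the change from B3LYP-D3(BJ)/def2-SVP to ωB97X-D/def2-TZVP//B3LYP-D3(BJ)/def2-SVP raises the barrier, counted from the separated molecules, by 8.0 kcal/mol.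

Now the barriers themselves, in the same order of levels. The step has a barrier that comes to 13.8 kcal/mol in electronic energy above the separated molecules at B3LYP-D3(BJ)/def2-SVP in the gas phase. Next stands a barrier that comes to 17.3 kcal/mol in electronic energy above the separated molecules at ωB97X-D/def2-SVP//B3LYP-D3(BJ)/def2-SVP in the gas phase. The third entry is a barrier that comes to 21.8 kcal/mol in electronic energy above the separated molecules at ωB97X-D/def2-TZVP//B3LYP-D3(BJ)/def2-SVP in the gas phase.

What do the same levels give for the two ends of the step, the separated reactants and the product `COC[C@@H]1C=CC[C@H](CC(=O)OC)O1`? The calculation puts the step at a reaction energy that comes to -29.1 kcal/mol in electronic energy between the separate, relaxed molecules of the two sides at B3LYP-D3(BJ)/def2-SVP in the gas phase. The single point on the same minima brings a reaction energy that comes to -34.7 kcal/mol in electronic energy between the separate, relaxed molecules of the two sides at ωB97X-D/def2-SVP//B3LYP-D3(BJ)/def2-SVP in the gas phase. Closing the series is a reaction energy that comes to -28.0 kcal/mol in electronic energy between the separate, relaxed molecules of the two sides at ωB97X-D/def2-TZVP//B3LYP-D3(BJ)/def2-SVP in the gas phase.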